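Question: what barrier does each of the two orientations of the addition of `COC(=O)CC#[N+][S-]` to `C#CC(C)(C)C` have, and what sets their transition states apart?

Both paths start from the same two molecules. In `COC(=O)C[C:2]#[N+:9][S-:3]`, C2 carries the chain with the ester group and is triple-bonded to N9, which has a formal positive charge; S3, bonded to N9, has a formal negative charge. In `CC(C)(C)[C:7]#[CH:6]`, the triple bond joins C6, which bears a hydrogen, to C7, which bears the tert-butyl group. Both paths join C2 and S3, the two ends of the chain of three atoms, to the two carbons of that triple bond, and in both the ester chain stays on C2. Each product is drawn with a five-membered ring that holds nitrogen and sulfur side by side.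

The paths part at one point: which carbon of the triple bond goes to which end. On the substituted carbon at sulfur path, `COC(=O)C[C:2]#[N+:9][S-:3].CC(C)(C)[C:7]#[CH:6]>>COC(=O)C[c:2]1[n:9][s:3][c:7](C(C)(C)C)[cH:6]1`, C2-C6 forms and S3-C7 forms. C7, with its tert-butyl group, ends up bonded to sulfur, and the product is `COC(=O)Cc1cc(C(C)(C)C)sn1`. On the substituted carbon at carbon path, `COC(=O)C[C:2]#[N+:9][S-:3].CC(C)(C)[C:7]#[CH:6]>>COC(=O)C[c:2]1[n:9][s:3][cH:6][c:7]1C(C)(C)C`, C2-C7 forms and S3-C6 forms. Here C7 ends up bonded to C2, and the product is `COC(=O)Cc1nscc1C(C)(C)C`.

Three things are open. How far have the new bonds come at each transition state? What barrier does each path have? And what differs between the two saddle points?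

Take the substituted carbon at sulfur path. The optimised saddle point has C2-C6 at 2.23 Å and S3-C7 at 3.04 Å at the transition state of the substituted carbon at sulfur path. The distances alone leave open how much bonding has developed, and for that the bond orders are needed. The bond orders are of Wiberg's kind, in the IAO basis, at B3LYP-D3(BJ)/def2-SVP. The two forming bonds have made 17% of their change in bond order on average at the transition state of the substituted carbon at sulfur path.

Now the substituted carbon at carbon path. Its saddle point has C2-C7 at 2.44 Å and S3-C6 at 2.65 Å at the transition state of the substituted carbon at carbon path. The two forming bonds have made 19% of their change in bond order on average. How do the two new bonds stand against each other on this path? At the transition state of the substituted carbon at carbon path, S3-C6 and C2-C7 are about equally far along.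

Now to the barriers. Energies are given in electronic energy at ωB97M-V/def2-TZVP//B3LYP-D3(BJ)/def2-SVP in the gas phase, unless something else is named, and a barrier is counted from the separated molecules. Going from the substituted carbon at carbon path to the substituted carbon at sulfur path lowers the barrier in electronic energy above the separated molecules at ωB97M-V/def2-TZVP//B3LYP-D3(BJ)/def2-SVP in the gas phase by 4.8 kcal/mol, from 14.8 kcal/mol to 10.0 kcal/mol. The verdict on the fork: the substituted carbon at sulfur path is favoured over the substituted carbon at carbon path, of the paths computed.

What sets the two saddle points apart? Start with the progress of the new bonds: the mean share of their change in bond order that the two forming bonds have made at the transition state of the substituted carbon at carbon path, 19%, and that at the transition state of the substituted carbon at sulfur path, 17%, are about the same. As for the place of each saddle point along its path, the transition state is early in both paths. Then the balance between the two new bonds in each structure: the synchronicity at the transition state of the substituted carbon at carbon path, 0.94, is larger than that at the transition state of the substituted carbon at sulfur path, 0.83.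

What of the two products? The reaction energy in electronic energy between the separate, relaxed molecules of the two sides at ωB97M-V/def2-TZVP//B3LYP-D3(BJ)/def2-SVP in the gas phase on the substituted carbon at carbon path, -86.1 kcal/mol, is higher than that on the substituted carbon at sulfur path, -89.0 kcal/mol.

The barriers come up once more in the calculation that gave the geometries: the barrier in electronic energy above the separated molecules at B3LYP-D3(BJ)/def2-SVP in the gas phase on the substituted carbon at sulfur path, 4.1 kcal/mol, is lower than that on the substituted carbon at carbon path, 10.3 kcal/mol.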